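`C[C@H:4]1[O:1][C:2](=O)[CH2:5][CH:6]=[C:9]1C(=O)C(F)(F)F>>C/[CH:4]=[C:9](\C(=O)C(F)(F)F)[CH:6]=[CH2:5].O=[C:2]=[O:1]`

`C[C@H:4]1[O:1][C:2](=O)[CH2:5][CH:6]=[C:9]1F>>C/[CH:4]=[C:9](\F)[CH:6]=[CH2:5].O=[C:2]=[O:1]`

The pair shown is made of two reactions of a single class: from left to right as drawn, a retro-hetero-Diels-Alder loss of carbon dioxide from a 3,6-dihydro-2-pyranone to a diene each time.

Same in both: the left-hand side is one molecule, a six-membered ring that holds an ester group and carries a methyl group, and the right-hand side is two molecules, carbon dioxide and an open-chain diene. Label check, going round the ring as drawn: O1, C2, C5, C6, C9, C4, with C4 bonded back to O1. C2 bears the carbonyl oxygen, C4 the methyl group, and C6 and C9 share the ring double bond. Two bonds break between the left-hand and right-hand sides: C5-C2 and C4-O1. On the right-hand side, C5-C6 rises to a double bond, C9-C4 rises to a double bond, O1-C2 rises to a double bond, and C6-C9 drops to a single bond. So C2 with its two oxygens is the carbon dioxide, and the diene chain runs C5, C6, C9, C4. The one changed group sits on C9 on both sides: a trifluoroacetyl group in the trifluoroacetyl member, a fluorine atom in the fluoro member. C9 is itself an atom whose bonds change, and it is next to C4, one end of the broken C4-O1 bond.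

Only the level changes; the reaction energies stay electronic and in the gas phase; two reaction energies within 1.0 kcal/mol of each other are too close to call; otherwise the more negative one is named as the lower; a reaction energy is, for both members, the difference between the separate, relaxed molecules of the two sides, left-hand side subtracted from right-hand side; the four numbers rest on the structures optimised at B3LYP-D3(BJ)/def2-SVP.

The trifluoroacetyl member has a reaction energy of 3.9 kcal/mol at B3LYP/def2-SVP, the fluoro member one of -5.3 kcal/mol; the two differ by 9.2 kcal/mol, with the fluoro member the lower.

The reaction energies at B3LYP-D3(BJ)/def2-SVP are 8.7 kcal/mol (the trifluoroacetyl member) and -0.4 kcal/mol (the fluoro member), so that the fluoro member lies 9.1 kcal/mol lower.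

The fluoro member's reaction energy less the trifluoroacetyl member's equals the energy of an exchange on paper, in which the fluoro member's reaction runs forwards and the trifluoroacetyl member's backwards.

The shifts from B3LYP/def2-SVP to B3LYP-D3(BJ)/def2-SVP are +4.8 kcal/mol (the trifluoroacetyl member) and +4.9 kcal/mol (the fluoro member): the difference goes from -9.2 kcal/mol to -9.1 kcal/mol, a change of 0.1 kcal/mol.

For this class the count runs over 387 pairs, which draw on 306 reactions: the median shift of a reaction energy is 4.5 kcal/mol in size, the median change of a difference 0.4 kcal/mol; eight in ten differences change by 0.9 kcal/mol or less; of 276 pairs with a lower member at B3LYP/def2-SVP, that member is still the lower at B3LYP-D3(BJ)/def2-SVP in 258, the other one in none, and the call is too close in 18; this pair was itself counted.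

In the case of one more pair from this class, take the difference at B3LYP-D3(BJ)/def2-SVP to be its value at B3LYP/def2-SVP: within 0.9 kcal/mol of that value eight times out of ten; in 258 of the 276 ranked pairs the lower member stays the same; single reaction energies are shifted at least twice as much, 4.5 kcal/mol against 0.4 kcal/mol in the median; agreement between the two settings is counted; the accuracy of either level is a separate matter.

This pair's own difference changes by 0.1 kcal/mol between the two settings, within the rule's 0.9 kcal/mol; and the fluoro member keeps the lower reaction energy from B3LYP/def2-SVP to B3LYP-D3(BJ)/def2-SVP.

How often such an estimate holds was counted on some computed cases of the class; for further cases it may hold less often.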